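`COc1cccc(/[N:1]=[CH:4]/[O:5][c:2]2ccccc2)c1`

How high is the barrier of the step below at each of four levels of theory, and how far do those numbers differ from level to level?

Nitrogen N1 carries a phenyl ring with a methoxy group at its meta position and is double-bonded to C4. C4 bears one hydrogen and is single-bonded to O5, and O5 carries an unsubstituted phenyl ring through the ring carbon C2. The step as drawn is `COc1cccc(/[N:1]=[CH:4]/[O:5][c:2]2ccccc2)c1>>COc1cccc([N:1]([CH:4]=[O:5])[c:2]2ccccc2)c1`. On the right-hand side, N1 carries both rings, and C4 with its hydrogen and O5 makes up a formyl group on that nitrogen. The step drawn here, read from left to right, is a Chapman rearrangement.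

Comparing the two sides, C2-N1 forms and C2-O5 breaks. O5-C4 rises to a double bond and C4-N1 drops to a single bond. The unsubstituted phenyl ring passes from O5 to N1, and the methoxy-bearing ring stays where it is. What does it cost to reach the saddle point of this change? How far does that cost differ between levels? And what energy separates the two sides?

The saddle point and the minima on both sides were optimised at B3LYP-D3(BJ)/def2-SVP in gas phase. Every other level named below is a single point on those geometries. What follows is electronic energy at B3LYP-D3(BJ)/def2-SVP in the gas phase wherever nothing else is named, with each barrier counted from the reactant at its lowest located minimum.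

Starting at the level of the optimisation, the step has a 44.1 kcal/mol barrier in electronic energy above the reactant at its lowest located minimum at B3LYP-D3(BJ)/def2-SVP in the gas phase. On those geometries, with the basis set unchanged, the step has a 46.1 kcal/mol barrier in electronic energy above the reactant at its lowest located minimum at B3LYP/def2-SVP//B3LYP-D3(BJ)/def2-SVP in the gas phase. Keeping the functional of the optimisation and changing the basis set, the calculation arrives at a 42.5 kcal/mol barrier in electronic energy above the reactant at its lowest located minimum at B3LYP-D3(BJ)/def2-TZVP//B3LYP-D3(BJ)/def2-SVP in the gas phase. The last level changes both functional and basis set, and there the step has a 44.5 kcal/mol barrier in electronic energy above the reactant at its lowest located minimum at ωB97X-D/6-311+G(d,p)//B3LYP-D3(BJ)/def2-SVP in the gas phase.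

Now the two sides of the step. The level of the optimisation gives a reaction energy of -18.2 kcal/mol in electronic energy between the separate, relaxed molecules of the two sides at B3LYP-D3(BJ)/def2-SVP in the gas phase. On the same geometries, with the basis set unchanged, the step has a reaction energy of -14.7 kcal/mol in electronic energy between the separate, relaxed molecules of the two sides at B3LYP/def2-SVP//B3LYP-D3(BJ)/def2-SVP in the gas phase. The change of basis set brings a reaction energy of -17.8 kcal/mol in electronic energy between the separate, relaxed molecules of the two sides at B3LYP-D3(BJ)/def2-TZVP//B3LYP-D3(BJ)/def2-SVP in the gas phase. The last level yields a reaction energy of -19.7 kcal/mol in electronic energy between the separate, relaxed molecules of the two sides at ωB97X-D/6-311+G(d,p)//B3LYP-D3(BJ)/def2-SVP in the gas phase.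

What remains is the size of each shift in the barrier, taken against the level of the optimisation and in the same order of levels. With the basis set held, going from B3LYP-D3(BJ)/def2-SVP to B3LYP/def2-SVP//B3LYP-D3(BJ)/def2-SVP, in electronic energy in the gas phase, raises the barrier, counted from the reactant at its lowest located minimum, by 2.0 kcal/mol. With the functional held, going from B3LYP-D3(BJ)/def2-SVP to B3LYP-D3(BJ)/def2-TZVP//B3LYP-D3(BJ)/def2-SVP, in electronic energy in the gas phase, lowers the barrier, counted from the reactant at its lowest located minimum, by 1.5 kcal/mol. For the last level, going from B3LYP-D3(BJ)/def2-SVP to ωB97X-D/6-311+G(d,p)//B3LYP-D3(BJ)/def2-SVP, in electronic energy in the gas phase, moves the barrier, counted from the reactant at its lowest located minimum, by 0.4 kcal/mol, which counts as about the same.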